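Bonds to make and break in `C1CC[C:3]([N-:5][N+:8]#[C:10]C2CC2)=[C:1]([CH3:9])C1>>C1CC/[C:3](=[N:5]/[N:8]=[CH:10]/C2CC2)[C:1](=[CH2:9])C1`: H9-C10 forms and H9-C9 breaks. As drawn, from left to right, this step is a [1,6] shift of hydrogen from a methyl group, cis to the dipole on the far carbon of the vinyl group, to the nitrile carbon of an N-vinyl nitrile imine, giving an azine. This shift is one of two rival steps of this nitrile imine, and this calculation does not show it to beat the other, ring closure to a 4H-pyrazole.

The reactant is a six-membered carbocycle with a ring double bond between C1 and C3. C1 carries the methyl carbon C9, which holds H9, and C3 carries N5. N5 has the formal negative charge and a single bond to N8, which has the formal positive charge. N8 is triple-bonded to C10, and C10 carries a cyclopropyl group and no hydrogen. The chain from C9 to C10 runs through C1, C3, N5 and N8.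

New in the product `[CH2:9]=[C:1]1CCCC/[C:3]1=[N:5]/[N:8]=[CH:10]/C1CC1`: C9-C1 rises to a double bond, which gives the ring an exocyclic methylene end at C1. C3-N5 rises to a double bond, and C1-C3 drops to a single bond. N8-C10 is drawn as a double bond, and C10 now bears the former H9 beside its cyclopropyl group. Neither nitrogen has a formal charge.

On geometries from B3LYP-D3(BJ)/def2-SVP throughout: electronic energies in the gas phase, with barriers from the reactant at its lowest located minimum. This step's barrier is 26.4 kcal/mol at B3LYP/def2-SVP and 24.6 kcal/mol at B3LYP-D3(BJ)/def2-SVP: it moves by -1.8 kcal/mol. Its class, 99 steps computed alike, has a median of -2.5 kcal/mol for that change, with eight of ten from -3.3 kcal/mol to -0.9 kcal/mol: this step lies inside that span. For a next step computed alike expect the barrier at B3LYP-D3(BJ)/def2-SVP within 1.6 kcal/mol of its barrier at B3LYP/def2-SVP plus the class's median: in the class itself that held for eight of ten or more of the steps. With no median added, this step's two barriers, 26.4 kcal/mol and 24.6 kcal/mol, are 1.8 kcal/mol apart; the median puts the sum at 23.9 kcal/mol, a distance of 0.7 kcal/mol: within the allowance. This step belongs to the 99 steps counted.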